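How high a barrier stands between the substrate and the phthalimide oxyl in the step we have on the board? We write it out in full: `[NH:5](/N=C/c1ccccc1OC)[CH2:2][C@H]1C[C@@H](C(=O)O)CNC1.c1ccc2c(C(=O)[N:8](C2=O)[O:7])c1>>c1c(OC)c(/C=N/[NH:5][CH:2][C@H]2C[C@H](CNC2)C(O)=O)ccc1.C1(c2c(C([N:8]1[OH:7])=O)cccc2)=O`. This is a hydrogen atom transfer to the phthalimide N-oxyl radical.

Let us read the left side. C2 is a methylene carbon carrying H2, and it is bonded to N5 and to a carbon of a ring. That ring in the substrate has six members, one of them a nitrogen, and it bears a carboxylic acid group. N5 bears one hydrogen and a second nitrogen, and that second nitrogen is double-bonded to a carbon attached to a methoxy-substituted benzene ring. In the phthalimide oxyl, O7 is bonded to N8, and N8 stands between two carbonyl groups.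

What must change? C2-H2 breaks, and H2-O7 forms. Two questions go on the board. How long are these two bonds at the saddle point? And what becomes of the neighbouring bonds, N5-C2 on one side and N8-O7 on the other, both drawn as single bonds in reactants and products?

For scale, we note C2-H2 measuring 1.09 Å at the reactant end of the path and H2-O7 at 0.99 Å at the product end of the path. The picture in between has 1.31 Å for H2-O7 and 1.27 Å for C2-H2 at the saddle. Around C2, the calculation gives N5-C2 of length 1.46 Å at the reactant end of the path, N5-C2 at 1.39 Å at the saddle and N5-C2 at 1.37 Å at the product end of the path. On the oxyl side, we find an N8-O7 distance of 1.25 Å at the start of the path, N8-O7 at 1.32 Å at the saddle and N8-O7 at 1.36 Å at the end of the path.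

Now we come to the height we asked about. For the energies, numbers mean gas-phase electronic energy, counted from the complex of the two partners. The neural network potential OrbMol v2 supplied energies and structures. The potential was trained to match ωB97M-V/def2-TZVPD. Each electronic energy carries a correction from a small network taught on related steps at the potential's target DFT level. This step carries a 15.4 kcal/mol barrier. And how does the step finish? We close the board with a 5.2 kcal/mol reaction energy, between the minima at either end, with the products together as one complex. Only one starting arrangement and conformer of the partners was followed. Electronic energies hold no zero-point energy, while a hydrogen moves in this step. The saddle point lies below the separated partners.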